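`COC(=O)[CH:7]=[N+:3]=[N-:1].C[C:5]#[C:8]c1ccoc1`

The carbon C7 of `COC(=O)[CH:7]=[N+:3]=[N-:1]` carries a hydrogen and the methyl ester group. It is double-bonded to N3, which bears the formal positive charge and is bonded in turn to the terminal N1, which bears the formal negative charge. In `C[C:5]#[C:8]c1ccoc1` the triple bond C5-C8 has a methyl group on C5 and a furan ring on C8. The step as drawn is `COC(=O)[CH:7]=[N+:3]=[N-:1].C[C:5]#[C:8]c1ccoc1>>COC(=O)[C@@H:7]1[N:3]=[N:1][C:8](c2ccoc2)=[C:5]1C`. The step drawn here, read from left to right, is a 1,3-dipolar cycloaddition of a diazo compound to an alkyne. Two bonds form: C7-C5 joins the ester-bearing carbon to the methyl-bearing carbon, and N1-C8 joins the terminal nitrogen to the furan-bearing carbon. C7-N3 drops to a single bond, and C5-C8 is drawn as a double bond in the product.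

The saddle point and the minima on both sides were optimised at B3LYP-D3(BJ)/def2-SVP in the gas phase, and at that saddle point the reacting atoms form a ring of five atoms. Each further level discussed here is a single point on those structures. How high is the barrier at each level, what reaction energy stands beside it, and how large is each shift against the level of the geometry?

Unless the sentence names something else, read every energy as electronic energy at B3LYP-D3(BJ)/def2-SVP in the gas phase and every barrier as measured from the separated molecules. For the step as drawn, the calculation gives a barrier of 17.3 kcal/mol at B3LYP-D3(BJ)/def2-SVP in the gas phase, in electronic energy, above the separated molecules. The two sides of the step are separated by a reaction energy of -45.1 kcal/mol at B3LYP-D3(BJ)/def2-SVP in the gas phase, in electronic energy, between the separate, relaxed molecules of the two sides.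

A change of basis set comes next. On the same structures, the computed step has a barrier of 15.8 kcal/mol at B3LYP-D3(BJ)/6-31G(d)//B3LYP-D3(BJ)/def2-SVP in the gas phase, in electronic energy, above the separated molecules. Going from B3LYP-D3(BJ)/def2-SVP to B3LYP-D3(BJ)/6-31G(d)//B3LYP-D3(BJ)/def2-SVP, in electronic energy in the gas phase, lowers the barrier, counted from the separated molecules, by 1.5 kcal/mol. Beside that barrier stands a reaction energy of -48.6 kcal/mol at B3LYP-D3(BJ)/6-31G(d)//B3LYP-D3(BJ)/def2-SVP in the gas phase, in electronic energy, between the separate, relaxed molecules of the two sides.

What does a change of functional do on that basis set? On those geometries, the calculation yields a barrier of 19.9 kcal/mol at M06-2X/6-31G(d)//B3LYP-D3(BJ)/def2-SVP in the gas phase, in electronic energy, above the separated molecules. Going from B3LYP-D3(BJ)/def2-SVP to M06-2X/6-31G(d)//B3LYP-D3(BJ)/def2-SVP, in electronic energy in the gas phase, raises the barrier, counted from the separated molecules, by 2.6 kcal/mol. The two sides are now separated by a reaction energy of -50.0 kcal/mol at M06-2X/6-31G(d)//B3LYP-D3(BJ)/def2-SVP in the gas phase, in electronic energy, between the separate, relaxed molecules of the two sides.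

One further change of basis set remains, with that second functional retained. The step then has a barrier of 24.1 kcal/mol at M06-2X/def2-TZVP//B3LYP-D3(BJ)/def2-SVP in the gas phase, in electronic energy, above the separated molecules. Going from B3LYP-D3(BJ)/def2-SVP to M06-2X/def2-TZVP//B3LYP-D3(BJ)/def2-SVP, in electronic energy in the gas phase, raises the barrier, counted from the separated molecules, by 6.8 kcal/mol. For the two sides, the calculation ends with a reaction energy of -42.0 kcal/mol at M06-2X/def2-TZVP//B3LYP-D3(BJ)/def2-SVP in the gas phase, in electronic energy, between the separate, relaxed molecules of the two sides.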